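Exam question: for the step `FC(F)(F)[C:1]1=[C:3](c2ncco2)[CH2:5][N:8]=[N:9][CH2:4]1>>FC(F)(F)[C:1]([C:3](c1ncco1)=[CH2:5])=[CH2:4].[N:8]#[N:9]`, how high is the barrier, and how far does that number differ from one level of theory to another?

Answer: two bonds have to break, C5-N8 and C4-N9. No new connection between separate atoms is needed, and the other four changes are changes of bond order. C5-C3 rises to a double bond, and so does C1-C4. C3-C1 drops to a single bond. N9-N8, drawn as a double bond in the ring, is drawn as a triple bond in the product. The reactant is a six-membered ring of C1, C3, C5, N8, N9 and C4. C1 carries the trifluoromethyl group and C3 carries the oxazole ring, while C4 and C5 are the two methylene carbons attached to nitrogen. Once both nitrogens have left, these carbons are the ends of an open chain of four carbons, and the two substituents stay on its inner atoms.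

As drawn, from left to right, this step is a retro-Diels-Alder loss of dinitrogen from a 3,6-dihydropyridazine to a diene.

The saddle point and the minima on both sides were optimised at B3LYP-D3(BJ)/def2-SVP, and every other level here is a single point on those geometries. Three questions are open. What barrier does each level give for this saddle point? What reaction energy does each give? By how much does each single point differ from the geometry's own level?

Barriers are counted from the reactant at its lowest located minimum; unless something else is named they are given in electronic energy, in the gas phase, at B3LYP-D3(BJ)/def2-SVP. The geometry's own level gives the step a 10.8 kcal/mol barrier in electronic energy above the reactant at its lowest located minimum at B3LYP-D3(BJ)/def2-SVP in the gas phase. The single point on the same basis set yields a 15.1 kcal/mol barrier in electronic energy above the reactant at its lowest located minimum at PBE0-D3(BJ)/def2-SVP//B3LYP-D3(BJ)/def2-SVP in the gas phase.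

Three further levels share a second basis set. The calculation with the Minnesota functional returns an 11.9 kcal/mol barrier in electronic energy above the reactant at its lowest located minimum at M06-2X/def2-TZVP//B3LYP-D3(BJ)/def2-SVP in the gas phase. The next single point supplies a 13.2 kcal/mol barrier in electronic energy above the reactant at its lowest located minimum at ωB97M-V/def2-TZVP//B3LYP-D3(BJ)/def2-SVP in the gas phase. The remaining one comes to a 14.4 kcal/mol barrier in electronic energy above the reactant at its lowest located minimum at ωB97X-D/def2-TZVP//B3LYP-D3(BJ)/def2-SVP in the gas phase.

Now the two ends of the step, the ring on one side and the diene with dinitrogen on the other. The geometry's own level has a reaction energy in electronic energy between the separate, relaxed molecules of the two sides at B3LYP-D3(BJ)/def2-SVP in the gas phase that comes to -27.4 kcal/mol. The single point on the same basis set yields a reaction energy in electronic energy between the separate, relaxed molecules of the two sides at PBE0-D3(BJ)/def2-SVP//B3LYP-D3(BJ)/def2-SVP in the gas phase that comes to -19.3 kcal/mol. The three levels on the second basis set follow in the same order, beginning with a reaction energy in electronic energy between the separate, relaxed molecules of the two sides at M06-2X/def2-TZVP//B3LYP-D3(BJ)/def2-SVP in the gas phase that comes to -35.4 kcal/mol. The next of them supplies a reaction energy in electronic energy between the separate, relaxed molecules of the two sides at ωB97M-V/def2-TZVP//B3LYP-D3(BJ)/def2-SVP in the gas phase that comes to -35.0 kcal/mol. The remaining one has a reaction energy in electronic energy between the separate, relaxed molecules of the two sides at ωB97X-D/def2-TZVP//B3LYP-D3(BJ)/def2-SVP in the gas phase that comes to -32.8 kcal/mol.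

That leaves the third question, taken level by level for the barrier in the same order. Going from B3LYP-D3(BJ)/def2-SVP to PBE0-D3(BJ)/def2-SVP//B3LYP-D3(BJ)/def2-SVP, in electronic energy in the gas phase, raises the barrier, counted from the reactant at its lowest located minimum, by 4.2 kcal/mol. Next, going from B3LYP-D3(BJ)/def2-SVP to M06-2X/def2-TZVP//B3LYP-D3(BJ)/def2-SVP, in electronic energy in the gas phase, raises the barrier, counted from the reactant at its lowest located minimum, by 1.1 kcal/mol. Then, going from B3LYP-D3(BJ)/def2-SVP to ωB97M-V/def2-TZVP//B3LYP-D3(BJ)/def2-SVP, in electronic energy in the gas phase, raises the barrier, counted from the reactant at its lowest located minimum, by 2.3 kcal/mol. Finally, going from B3LYP-D3(BJ)/def2-SVP to ωB97X-D/def2-TZVP//B3LYP-D3(BJ)/def2-SVP, in electronic energy in the gas phase, raises the barrier, counted from the reactant at its lowest located minimum, by 3.5 kcal/mol.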